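How high is the barrier between the two sides of this reaction: `c1ccc2NC([C@]3(c2c1)C[C@H](COCc1ccccc1)[N:8](CCC[CH2:2][Br:4])C3)=O>>c1c2[C@@]3(C[N+:8]4([C@@H](COCc5ccccc5)C3)[CH2:2]CCC4)C(=O)Nc2ccc1.[Br-:4]`?

The drawing shows a cyclisation in which an amine displaces bromide from its own chain.

Which bonds have to change? Two of them: N8-C2 forms and C2-Br4 breaks. C2 is a methylene carbon at the tip of a chain of four carbons, and it carries the bromine. The product carries a new five-membered ring. Its nitrogen bears a formal positive charge, and the bromine stands apart as bromide.

What sits around the reacting atoms? In the reactant, N8 belongs to a pyrrolidine ring and carries three carbons: the chain, a ring methylene joined to the spiro carbon of the oxindole, and a ring methine bearing the benzyloxymethyl group. In the product, N8 carries four carbons.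

How long are the changing bonds on each side of the reaction? The reactant has a C2-Br4 distance of 1.96 Å at the reactant end. The product has an N8-C2 length of 1.52 Å at the end of the path.

What does the saddle point between those two pictures look like? The computed structure has lengths of 2.01 Å for N8-C2 and 2.50 Å for C2-Br4 at the saddle.

How far has each bond changed in that one structure? A word on terms: GFN2-xTB provided the Wiberg bond orders. That structure comes with N8-C2 with a bond order of 0.34 in the transition state and C2-Br4 with a bond order of 0.55.

That leaves the height asked for at the outset. The source of coordinates and energies is the neural network potential OrbMol v2. From here on, gas-phase electronic energy is meant, counted from the starting minimum, save where noted. The two sides of this reaction are separated by a 24.0 kcal/mol barrier. The path was traced from a single starting conformer.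

Where does the step finish in energy? The calculation gives it a -4.5 kcal/mol reaction energy from the first minimum to the last, the products staying together as an ion pair. The potential imitates ωB97M-V/def2-TZVPD.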